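Which bonds have to be made and broken in `O=[c:7]1[o:2][c:4](-c2ccccc2)[n:5][n:6]1-c1ccco1>>O=[C:7]=[O:2].c1ccc([C:4]#[N+:5][N-:6]c2ccco2)cc1`?

As drawn, from left to right, this step is a loss of carbon dioxide from a 1,3,4-oxadiazol-2(3H)-one to a nitrile imine.

Two bonds break, C4-O2 and N6-C7, and both belong to the central ring of the reactant. No new bond joins two atoms that were apart in the reactant. Two further bonds change their order, C4-N5 and C7-O2, and each joins atoms that are already bonded.

What does the reactant look like around these bonds? Its central ring has five atoms. Read round from the carbonyl carbon, they are C7, O2, C4, N5 and N6, and N6 closes the ring back onto C7. The ring therefore holds two carbons, two adjacent nitrogens and one oxygen.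

What sits at each reacting atom? C7 bears the exocyclic carbonyl oxygen as well as its ring partners O2 and N6. O2 bears no substituent and links C7 to C4. C4 bears a phenyl group. N5 also bears no substituent and lies between C4 and N6. N6 bears a furan ring, attached through the furan carbon next to the furan oxygen.

What is new on the product side? The central ring is gone, and two molecules stand in its place. C7-O2 rises to a double bond, and C7 now bears two doubly bonded oxygens as carbon dioxide. In the second product, C4-N5 is drawn as a triple bond, N5 carries a positive formal charge and N6 a negative one.

Barriers from the reactant at its lowest located minimum, in electronic energy, in the gas phase, on geometries optimised at B3LYP-D3(BJ)/def2-SVP.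

The barrier of this step: 56.9 kcal/mol at M06-2X/def2-TZVP; 57.8 kcal/mol at ωB97M-V/def2-TZVP; the move, +0.9 kcal/mol.

That move has a median of +0.7 kcal/mol in its class (35 steps computed alike) and runs from +0.5 kcal/mol to +1.4 kcal/mol in eight of ten: this step lies inside that span.

For a next step of this class computed alike: add the class's median to the barrier at M06-2X/def2-TZVP and allow for 0.7 kcal/mol: so near the sum came to the barrier at ωB97M-V/def2-TZVP in eight of ten or more of these steps.

This step's own sum, 57.6 kcal/mol, misses its barrier at ωB97M-V/def2-TZVP by 0.2 kcal/mol: within the allowance.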